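The starting material `[CH:8]1=[CH:5][C@@H:7](c2ccco2)[N:6]=[N:4][CH2:3]1` is a six-membered ring with two neighbouring nitrogens in it. A furan ring is attached to the ring carbon C7, which has N6 on one side and C5 on the other. N6 is double-bonded to N4, and N4 is attached to C3, a plain methylene. The ring's one carbon-carbon double bond lies between C5 and C8, and C8 is joined to C3. Written out, the step is `c1coc([C@@H:7]2[CH:5]=[CH:8][CH2:3][N:4]=[N:6]2)c1>>c1coc(/[CH:7]=[CH:5]\[CH:8]=[CH2:3])c1.[N:6]#[N:4]`.

Reading the bonds, C7-N6 breaks and C3-N4 breaks. N4 and N6 leave as nitrogen, `N#N`. In the carbon chain left behind, C7-C5 rises to a double bond, C8-C3 rises to a double bond, and C5-C8 drops to a single bond. What remains is the diene `[CH2:3]=[CH:8]/[CH:5]=[CH:7]\c1ccco1`, with the furan on its C7 end.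

If I make this ring, how high is the climb to the saddle point where it gives up nitrogen? From which starting point is that climb counted? How far does the figure move when the energy method changes and the geometries stay put? And what does a solvent do to it?

Any figure needs a convention, and here the level is ωB97M-V/def2-TZVP//B3LYP-D3(BJ)/def2-SVP in the gas phase and the energies are given in electronic energy, unless something else is named; a barrier is counted from the reactant at its lowest located minimum. For this ring the calculation has a barrier in electronic energy above the reactant at its lowest located minimum at ωB97M-V/def2-TZVP//B3LYP-D3(BJ)/def2-SVP in the gas phase that comes to 12.7 kcal/mol.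

One molecule goes in, so no complex of two partners enters the count. The path also ends in a minimum of its own on the reactant side, and that is a second starting point. Counting from it, the path shows a barrier in electronic energy above the minimum at the reactant end of the path at ωB97M-V/def2-TZVP//B3LYP-D3(BJ)/def2-SVP in the gas phase that comes to 12.7 kcal/mol.

Next comes the energy method, with the structures held fixed. The barrier in electronic energy above the reactant at its lowest located minimum in the gas phase, always with the saddle point and the minima on both sides as optimised at B3LYP-D3(BJ)/def2-SVP, comes to 7.6 kcal/mol at B3LYP-D3(BJ)/def2-SVP, 7.3 kcal/mol at B3LYP/6-31G(d), 12.6 kcal/mol at ωB97X-D/6-311+G(d,p), 13.9 kcal/mol at ωB97X-D/def2-SVP and 12.7 kcal/mol at ωB97M-V/def2-TZVP.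

Each method can then be held against the one that supplied the geometries, one comparison at a time. In the first comparison, set against B3LYP-D3(BJ)/def2-SVP, B3LYP/6-31G(d)//B3LYP-D3(BJ)/def2-SVP moves the barrier, counted from the reactant at its lowest located minimum, by 0.2 kcal/mol, which counts as about the same, both in electronic energy in the gas phase. In the second, set against B3LYP-D3(BJ)/def2-SVP, ωB97X-D/6-311+G(d,p)//B3LYP-D3(BJ)/def2-SVP raises the barrier, counted from the reactant at its lowest located minimum, by 5.1 kcal/mol, both in electronic energy in the gas phase. In the third, set against B3LYP-D3(BJ)/def2-SVP, ωB97X-D/def2-SVP//B3LYP-D3(BJ)/def2-SVP raises the barrier, counted from the reactant at its lowest located minimum, by 6.3 kcal/mol, both in electronic energy in the gas phase.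

Last comes the surrounding medium: two solvents, with two continuum models for each. For toluene, going from the gas phase to a conductor-like polarizable continuum model of toluene at B3LYP-D3(BJ)/def2-SVP, in electronic energy, raises the barrier, counted from the reactant at its lowest located minimum, by 1.2 kcal/mol. With the second model, going from the gas phase to the SMD (solvation model based on density) continuum model of toluene at B3LYP-D3(BJ)/def2-SVP, in electronic energy, raises the barrier, counted from the reactant at its lowest located minimum, by 1.4 kcal/mol. Turning to acetonitrile, going from the gas phase to a conductor-like polarizable continuum model of acetonitrile at B3LYP-D3(BJ)/def2-SVP, in electronic energy, raises the barrier, counted from the reactant at its lowest located minimum, by 2.2 kcal/mol. With its second model, going from the gas phase to the SMD (solvation model based on density) continuum model of acetonitrile at B3LYP-D3(BJ)/def2-SVP, in electronic energy, raises the barrier, counted from the reactant at its lowest located minimum, by 2.7 kcal/mol.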